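`COc1ccc([C:7]#[N+:6][S-:8])cc1.[CH:4]#[CH:9]>>COc1ccc(-[c:7]2[n:6][s:8][cH:9][cH:4]2)cc1`

`[CH:7]#[N+:6][S-:8].[CH:4]#[CH:9]>>[cH:7]1[n:6][s:8][cH:9][cH:4]1`

The two reactions drawn here belong to one class: read from left to right, each is a 1,3-dipolar cycloaddition of a nitrile sulfide to an alkyne.

One swap separates the two drawings: the group on C7, which is a 4-methoxyphenyl ring in the 4-methoxyphenyl member and a hydrogen atom in the hydrogen member. The reacting atoms are the same in both. The nitrile sulfide is a three-atom chain, C7, N6, S8: C7 is triple-bonded to N6, N6 carries the formal plus charge and S8 the formal minus charge. The partner is acetylene, with C4 and C9 joined by a triple bond and one hydrogen on each. Two bonds form: C7-C4 and S8-C9. No bond breaks in the drawing; C7-N6 and C4-C9, triple in the reactants, end up as ring bonds. The changed group sits directly on C7, an atom that gains a bond. In the 4-methoxyphenyl member, one ring carbon attaches to C7, and the methoxy group stands on the opposite ring carbon, further off from the reacting atoms. Each product is an isothiazole, a five-membered ring of three carbons, one nitrogen and one sulfur. Going round the ring, the atoms run C7, N6, S8, C9, C4. The hydrogen member gives the parent isothiazole; the 4-methoxyphenyl member gives the isothiazole with that ring on C7.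

Gaps of 1.0 kcal/mol or less are left uncalled; the geometries come from B3LYP-D3(BJ)/def2-SVP for both kinds of energy, the harmonic frequencies from the same level; all barriers here come from one level, B3LYP-D3(BJ)/def2-SVP, in the gas phase; both members' barriers are counted from the separated molecules; the zero-point-corrected energy is the electronic energy plus the zero-point energy of the harmonic vibrations.

In electronic energy one finds a barrier of 6.7 kcal/mol for the 4-methoxyphenyl member and of 5.6 kcal/mol for the hydrogen member: the hydrogen member has the lower barrier, by 1.1 kcal/mol.

In the zero-point-corrected energy the barrier is 7.4 kcal/mol for the 4-methoxyphenyl member and 6.7 kcal/mol for the hydrogen member: 0.7 kcal/mol apart, and so too close to call.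

Going from electronic energy to the zero-point-corrected energy, the barrier of the 4-methoxyphenyl member moves by +0.7 kcal/mol, that of the hydrogen member by +1.1 kcal/mol; with its sign, as the hydrogen member's barrier less the 4-methoxyphenyl member's, the gap reads -1.1 kcal/mol and then -0.7 kcal/mol: a move of 0.4 kcal/mol.

Across 312 counted pairs of 247 reactions in this class, a barrier's move has a median size of 0.4 kcal/mol, a gap's move one of 0.1 kcal/mol, and eight of ten gaps move by no more than 0.3 kcal/mol; the order that is called in electronic energy, in 99 pairs, stands in the zero-point-corrected energy in 96, is turned round in none and is too close to call in 3; this pair is one of those counted.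

If a further pair of this class is in question, carry the gap over from electronic energy to the zero-point-corrected energy unchanged and allow 0.3 kcal/mol, which covers eight cases of ten; against a gap's 0.1 kcal/mol, a barrier's own median move is 0.4 kcal/mol: twice as much or more; none of these numbers says how accurate the harmonic treatment is.

The gap of this pair moves by 0.4 kcal/mol, which lies beyond the 0.3 kcal/mol that covers eight cases of ten; the order of the two is called in electronic energy and too close to call in the zero-point-corrected energy.

How often such an estimate holds was counted on some computed cases of the class; for further cases it may hold less often.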